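Which bonds have to be made and broken, and between which named atoms, in the step `C[C:5](C)=[O+:3][O-:6].C1COC(C[OH:9])O1>>C[C:5](C)([O:3][OH:6])[O:9]CC1OCCO1`?

The step drawn here, read from left to right, is an addition of the O-H bond of a single water or alcohol molecule across a carbonyl oxide, computed in the gas phase.

C5-O9 and O6-H9 have to be made and O9-H9 has to be broken: two bonds form and one breaks. On the left stand two molecules. The carbonyl oxide `C[C:5](C)=[O+:3][O-:6]` is a chain of the three heavy atoms C5, O3 and O6. C5 is its carbon end and carries two methyl groups, with a double bond to O3. O3 bears a formal positive charge and the terminal O6 a formal negative charge. The alcohol `[OH:9]CC1OCCO1` has its hydroxyl group on a methylene carbon, and that carbon stands on a five-membered ring with two oxygen atoms, at the ring carbon between them. O9 is the hydroxyl oxygen, and H9 is the hydrogen on it. On the right stands one molecule, `C[C:5](C)([O:3][OH:6])[O:9]CC1OCCO1`. In it, the new bond C5-O9 joins the former alcohol oxygen to the former carbonyl oxide carbon. C5-O3 drops to a single bond. The former H9 now sits on O6, the terminal oxygen, which makes a hydroperoxide group of O3, O6 and H9. C5 thus bears both this group and O9, the oxygen of an ether link. Neither O3 nor O6 has a formal charge on this side.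

The class is one in which two molecules become one; energies, geometries and harmonic frequencies alike come from B3LYP-D3(BJ)/def2-SVP, gas phase; for both reaction energies the reactant side's energy is taken off the product side's: a difference between the separate, relaxed molecules of the two sides.

The electronic reaction energy of this step, -47.7 kcal/mol, becomes -44.2 kcal/mol with zero-point energy: the correction amounts to +3.5 kcal/mol.

The correction is a change in zero-point energy, the energy that every vibration keeps even at absolute zero: one molecule made from two has more vibrations than the two had together.

Taking every class together, over 22,029 computed steps in which two molecules become one, none larger than 28 non-hydrogen atoms, the correction has a median of +4.5 kcal/mol, and four in five lie between +3.4 kcal/mol and +5.6 kcal/mol; without a class to go by, the estimate is the electronic reaction energy plus 4.5 kcal/mol, give or take 1.1 kcal/mol. That count is mostly of cycloadditions, though, and a whole class of any kind can lie outside its margin.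

Set apart as this class, 95 counted steps show a median correction of +3.7 kcal/mol, with +2.9 kcal/mol to +4.9 kcal/mol for four in five; this step's own correction lies inside that range.

To estimate the reaction energy with zero-point energy of a further step of this class, add 3.7 kcal/mol to its electronic reaction energy and allow 1.2 kcal/mol (how far that range reaches from its median); the margins told here describe the correction's spread, not the reaction energy's accuracy.

Worked on this step, the rule by the count of molecules gives -43.2 kcal/mol; computed: -44.2 kcal/mol; 1.0 kcal/mol apart, inside the count's margin of 1.1 kcal/mol.

The class's rule yields -47.7 kcal/mol plus 3.7 kcal/mol, that is -44.0 kcal/mol, and leaves 0.2 kcal/mol to the computed -44.2 kcal/mol: inside the class's margin of 1.2 kcal/mol; on this step the class's rule is the closer of the two.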